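`C[N-:5][N+:8]#[C:1]C(F)(F)F.[CH:2]#[CH:3]`

Look at the reacting atoms of this pair and start with what sits on them. You have a methyl group on N5, a trifluoromethyl group on C1, and one hydrogen each on C2 and C3. Here is the reaction as drawn: `C[N-:5][N+:8]#[C:1]C(F)(F)F.[CH:2]#[CH:3]>>C[n:5]1[n:8][c:1](C(F)(F)F)[cH:2][cH:3]1`. As drawn, from left to right, this step is a 1,3-dipolar cycloaddition of a nitrile imine to an alkyne.

What is each molecule? The nitrile imine `C[N-:5][N+:8]#[C:1]C(F)(F)F` is an open chain running N5, N8, C1. N5 carries the negative formal charge and the methyl group. N8 carries the positive formal charge and stands between N5 and C1, with a triple bond to C1 and no group of its own. C1 carries the trifluoromethyl group. The alkyne `[CH:2]#[CH:3]` is acetylene: C2 and C3 joined by a triple bond, with two ends that are alike as drawn.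

Which bonds must form? There are two. C1-C2 joins the carbon end of the chain to one alkyne carbon, and N5-C3 joins the nitrogen end to the other. At the saddle point the reacting atoms form a ring of five atoms.

And what do you get? The product `C[n:5]1[cH:3][cH:2][c:1](C(F)(F)F)[n:8]1` has a new ring of five atoms and carries no formal charges as drawn. C1-N8 and C2-C3, triple bonds in the reactants, are now ring bonds, and N8-N5 is a ring bond too. N5 bears the methyl group, C1 bears the trifluoromethyl group, and C2 and C3 keep one hydrogen each.

The geometries come from B3LYP-D3(BJ)/def2-SVP; the barriers, electronic energies in the gas phase, count from the separated molecules. Between B3LYP-D3(BJ)/def2-SVP and ωB97M-V/def2-TZVP this step's barrier moves by +4.5 kcal/mol: from 3.2 kcal/mol to 7.7 kcal/mol. Its class, 103 steps computed alike, has a median of +3.5 kcal/mol for that change, with eight of ten from +2.6 kcal/mol to +4.8 kcal/mol: this step lies inside that span. What to allow for on a next step of this class computed alike: 1.3 kcal/mol around the barrier at B3LYP-D3(BJ)/def2-SVP with the class's median added, as in eight of ten or more of these steps. For this step too the sum came within the allowance: 6.7 kcal/mol, 1.0 kcal/mol from its barrier at ωB97M-V/def2-TZVP; with nothing added the two barriers lie 4.5 kcal/mol apart; this step is itself among the 103 steps counted.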